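The bond to be made in `COC[C:5]#[N+:8][CH-:3][C:2](C)=[O:4]>>COC[c:5]1[n:8][cH:3][c:2](C)[o:4]1` is C5-O4, and no bond is drawn as breaking. The rest of the change lies in bonds that remain in place. C2-O4, a double bond in the reactant, drops to a single bond. C3-C2, a single bond in the reactant, rises to a double bond. C5-N8, drawn triple in the reactant, stands in the product as a bond of the new ring. In the reactant, C5 carries a methoxymethyl group, N8 a formal positive charge, C3 a formal negative charge, and C2 a methyl group beside its oxygen O4. The chain runs C5, N8, C3, C2, O4, so a bond between its two ends closes a ring. The product holds a five-membered ring and carries no formal charges.

As drawn, from left to right, this step is a ring closure of a C-acyl nitrile ylide to an oxazole.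

How high is the barrier to this closure? From which point is it counted? How does the number respond when the same structures are treated by other methods, and when a continuum medium surrounds them?

Energies are given in electronic energy at ωB97M-V/def2-TZVP//B3LYP-D3(BJ)/def2-SVP in the gas phase, unless something else is named, and a barrier is counted from the reactant at its lowest located minimum. The calculation gives the closure a barrier of 1.9 kcal/mol in electronic energy above the reactant at its lowest located minimum at ωB97M-V/def2-TZVP//B3LYP-D3(BJ)/def2-SVP in the gas phase. The starting point is the next thing to examine. The path that descends from the saddle point towards the reactant ends in a minimum, and that minimum is a zero of its own. Counted from there, the step has a barrier of 1.9 kcal/mol in electronic energy above the minimum at the reactant end of the path at ωB97M-V/def2-TZVP//B3LYP-D3(BJ)/def2-SVP in the gas phase.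

Now the method changes while the structures stay as they are. With the saddle point and the minima on both sides kept as optimised at B3LYP-D3(BJ)/def2-SVP, the barrier in electronic energy above the reactant at its lowest located minimum in the gas phase comes to 3.0 kcal/mol at B3LYP-D3(BJ)/def2-SVP, 2.9 kcal/mol at B3LYP/6-31G(d), 2.9 kcal/mol at B3LYP-D3(BJ)/def2-TZVP, 3.6 kcal/mol at M06-2X/6-31G(d) and 1.9 kcal/mol at ωB97M-V/def2-TZVP. Each comparison with the method of the geometry can also be stated on its own. Set against B3LYP-D3(BJ)/def2-SVP, B3LYP/6-31G(d)//B3LYP-D3(BJ)/def2-SVP moves the barrier, counted from the reactant at its lowest located minimum, by 0.1 kcal/mol, which counts as about the same, both in electronic energy in the gas phase. In the same way, set against B3LYP-D3(BJ)/def2-SVP, B3LYP-D3(BJ)/def2-TZVP//B3LYP-D3(BJ)/def2-SVP moves the barrier, counted from the reactant at its lowest located minimum, by 0.1 kcal/mol, which counts as about the same, both in electronic energy in the gas phase. A third comparison brings in another functional: set against B3LYP-D3(BJ)/def2-SVP, M06-2X/6-31G(d)//B3LYP-D3(BJ)/def2-SVP moves the barrier, counted from the reactant at its lowest located minimum, by 0.6 kcal/mol, which counts as about the same, both in electronic energy in the gas phase.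

The medium is the last thing to vary, and four continuum treatments are available, two for each of two solvents. Going from the gas phase to a conductor-like polarizable continuum model of acetonitrile at B3LYP-D3(BJ)/def2-SVP, in electronic energy, moves the barrier, counted from the reactant at its lowest located minimum, by 0.9 kcal/mol, which counts as about the same. For the same solvent in its second model, going from the gas phase to the SMD (solvation model based on density) continuum model of acetonitrile at B3LYP-D3(BJ)/def2-SVP, in electronic energy, raises the barrier, counted from the reactant at its lowest located minimum, by 1.2 kcal/mol. Turning to the other solvent, going from the gas phase to a conductor-like polarizable continuum model of toluene at B3LYP-D3(BJ)/def2-SVP, in electronic energy, moves the barrier, counted from the reactant at its lowest located minimum, by 0.5 kcal/mol, which counts as about the same. Likewise, going from the gas phase to the SMD (solvation model based on density) continuum model of toluene at B3LYP-D3(BJ)/def2-SVP, in electronic energy, moves the barrier, counted from the reactant at its lowest located minimum, by 0.9 kcal/mol, which counts as about the same.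

Beyond the saddle point, the path leads on to the closed ring. The step has a reaction energy in electronic energy between the minima at the two ends of the path at ωB97M-V/def2-TZVP//B3LYP-D3(BJ)/def2-SVP in the gas phase that comes to -44.8 kcal/mol. The same path has a reaction energy in electronic energy between the minima at the two ends of the path at B3LYP-D3(BJ)/def2-SVP in the gas phase that comes to -36.5 kcal/mol.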